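In `C1CC1[NH2+:1][BH3-:4].C[C:7](CF)=[O:6]>>C1CC1[NH:1][BH2:4].C[C@@H:7](CF)[OH:6]`, the nitrogen N1 bears a cyclopropyl group, H1 and the boron B4, and B4 bears H4. The ketone carbon C7 carries a methyl group and a fluoromethyl group, with O6 doubly bonded to it. N1 has a formal positive charge and B4 a formal negative charge in `[BH3-:4][NH2+:1]C1CC1`, and both charges are gone in `[BH2:4][NH:1]C1CC1`. As drawn, from left to right, this step is a transfer of two hydrogens from an amine borane to a carbonyl group. The drawn bonds H1-O6 and H4-C7 form, H1-N1 and B4-H4 break, and C7-O6 drops to a single bond.

From these structures the forecaster reasoned that the fluoromethyl group would pull electron density from C7 and ease the approach of H4. It reasoned that the proton on nitrogen should pass readily to an oxygen pushed toward alkoxide character. The forecaster judged that both hydrogens moving at once should make a tight transition state. It expected a barrier lower than that of an unactivated ketone. On the overall energy, the forecaster reasoned that the weak boron-hydrogen and nitrogen-hydrogen bonds of the adduct would be traded for a strong oxygen-hydrogen bond, a carbon-hydrogen bond and a boron-nitrogen pi interaction. It expected the change from ketone to alcohol to release energy, and it thought the fluorine would add to that release.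

The setting, unless another is named: electronic energy, ωB97M-V/def2-TZVP//B3LYP-D3(BJ)/def2-SVP, the gas phase, with a barrier measured from the separated molecules. The saddle point of this step presents a 4.7 kcal/mol barrier at ωB97M-V/def2-TZVP//B3LYP-D3(BJ)/def2-SVP in the gas phase, in electronic energy, above the separated molecules. As for its height, the blind forecast of 22.0 kcal/mol for the barrier in electronic energy above the separated molecules at ωB97M-V/def2-TZVP//B3LYP-D3(BJ)/def2-SVP in the gas phase proved 17.3 kcal/mol too high.

What does that figure become as the kind of energy changes? Zero-point motion brings a 4.2 kcal/mol barrier at ωB97M-V/def2-TZVP//B3LYP-D3(BJ)/def2-SVP in the gas phase, in electronic energy with zero-point energy, above the separated molecules. The thermal correction then brings a 3.3 kcal/mol barrier at ωB97M-V/def2-TZVP//B3LYP-D3(BJ)/def2-SVP in the gas phase, in enthalpy, above the separated molecules. The first free-energy count shows a 17.3 kcal/mol barrier at ωB97M-V/def2-TZVP//B3LYP-D3(BJ)/def2-SVP in the gas phase, in free energy (harmonic, 1 atm), above the separated molecules. Separate handling of the low modes shows a 17.6 kcal/mol barrier at ωB97M-V/def2-TZVP//B3LYP-D3(BJ)/def2-SVP in the gas phase, in free energy (low modes after Grimme, 1 atm), above the separated molecules.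

A standard state is the reference concentration to which a free energy refers, and for a species in a liquid medium that reference is a fixed amount of substance per unit volume. That reference yields a 15.4 kcal/mol barrier at ωB97M-V/def2-TZVP//B3LYP-D3(BJ)/def2-SVP in the gas phase, in free energy (harmonic, 1 M), above the separated molecules. With the low modes handled apart, it yields a 15.7 kcal/mol barrier at ωB97M-V/def2-TZVP//B3LYP-D3(BJ)/def2-SVP in the gas phase, in free energy (low modes after Grimme, 1 M), above the separated molecules.

The zero of the count can also move. The two partners form a complex, and from this second starting point the calculation has a 15.3 kcal/mol barrier at ωB97M-V/def2-TZVP//B3LYP-D3(BJ)/def2-SVP in the gas phase, in electronic energy, above the complex of the two partners. The same zero carries a 16.6 kcal/mol barrier at ωB97M-V/def2-TZVP//B3LYP-D3(BJ)/def2-SVP in the gas phase, in free energy (harmonic, 1 M), above the complex of the two partners.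

The step leads on to the two products, `BNC1CC1` and `C[C@H](O)CF`. The calculation finds a reaction energy of -22.2 kcal/mol at ωB97M-V/def2-TZVP//B3LYP-D3(BJ)/def2-SVP in the gas phase, in electronic energy, between the separate, relaxed molecules of the two sides. For the balance of the whole step, the blind forecast of -18.0 kcal/mol for the reaction energy in electronic energy between the separate, relaxed molecules of the two sides at ωB97M-V/def2-TZVP//B3LYP-D3(BJ)/def2-SVP in the gas phase proved 4.2 kcal/mol too high. The path itself has a reaction energy of -14.4 kcal/mol at ωB97M-V/def2-TZVP//B3LYP-D3(BJ)/def2-SVP in the gas phase, in electronic energy, between the minima at the two ends of the path.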